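`CCC[C:8]1=[C:10](C(=O)OC)[C:9](=[O:7])[C:4](=[O:1])[N:3]1C`

Three substituents can be read off the drawing at the reacting ring atoms: a propyl group on C8, a methyl ester group on C10 and a methyl group on N3, while the two other ring atoms, C9 and C4, are carbonyl carbons bearing O7 and O1. The reaction as drawn is `CCC[C:8]1=[C:10](C(=O)OC)[C:9](=[O:7])[C:4](=[O:1])[N:3]1C>>CCC/[C:8]([C:10](C(=O)OC)=[C:9]=[O:7])=[N:3]\C.[C-:4]#[O+:1]`. As drawn, from left to right, this step is a loss of carbon monoxide from a pyrrole-2,3-dione to an imidoylketene.

The reactant `CCC[C:8]1=[C:10](C(=O)OC)[C:9](=[O:7])[C:4](=[O:1])[N:3]1C` is a single five-membered ring of four carbons and one nitrogen. None of the five ring atoms bears a hydrogen. Going round it, N3 is joined to C8 and to C4, C8 is joined to C10, C10 to C9, and C9 to C4, so the two carbonyl carbons stand side by side. C4 is thus an amide carbon, bonded to N3 and to O1, and C9 is a ketone carbon, bonded to O7. The one carbon-carbon double bond in the ring is C10-C8, with the propyl group at one end and the methyl ester group at the other. The propyl group joins C8 through a methylene end. The carbonyl carbon of the ester group is attached directly to C10, so C10 has two carbonyl carbons as neighbours, C9 and that ester carbon.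

Two bonds break in this step, N3-C4 and C4-C9, and both are bonds of C4. These two breaks open the ring and take C4 out of it with O1, as carbon monoxide `[C-:4]#[O+:1]`, in which the bond between C4 and O1 is drawn triple. Every other change is one of order between atoms already bonded to each other. N3-C8 rises to a double bond. C10-C8 drops to a single bond. C9-C10 rises to a double bond. C9 keeps O7, and in the open-chain product `CCC/[C:8](=[N:3]\C)[C:10](=[C:9]=[O:7])C(=O)OC` the atoms C10, C9 and O7 make up the ketene unit, with C9 doubly bonded on both sides. N3 keeps its methyl group, C8 keeps its propyl group, and C10 keeps the methyl ester group. C8 now stands between the nitrogen N3 and the ketene carbon C10. The right-hand side of the reaction holds two molecules where the left-hand side holds one.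

How far a bond has come means the share that it has made of its change in Wiberg bond order between the path's two ends; energies are electronic, at B3LYP-D3(BJ)/def2-SVP, in the gas phase, counted from the minimum at the reactant end of the path. The step has a barrier of 48.4 kcal/mol and a reaction energy of +37.8 kcal/mol. The saddle point has N3-C4 at 2.08 Å (bond order 0.33) and C4-C9 at 2.32 Å (bond order 0.21). There the two breaking bonds have come 73% of their way on the mean; in its class, 49 steps computed alike, the median is 75% and eight of ten lie between 71% and 78%: this step lies inside that span. Of these steps the half with a reaction energy of +39.7 kcal/mol or under has its saddle points at a median of 73%, the other half at 75%: in this class the bonds have come less far at the saddle points of the less uphill steps; this step is of the less uphill half. Its class beside two others computed alike, in the order of their median reaction energies; each gives that median and the median of how far the bonds have come at the saddle points: 67 steps of the kind a diimide reduction of an alkyne: -89.5 kcal/mol, 15%; 94 steps of the kind a six-electron ring closure of a dienylketene to a cyclohexa-2,4-dienone: -28.2 kcal/mol, 28%; this step's own class, 49 steps: +39.7 kcal/mol, 75%. A next step of this step's class has 4 points to allow for around the class's median: eight of ten or more of its steps keep within that; less far the less uphill that next step is. This step's reaction energy is better taken from ωB97M-V/def2-TZVP, which on the same geometries gives +29.1 kcal/mol. At ωB97M-V/def2-TZVP the median reaction energy for this step's class would be about +31 kcal/mol in place of +39.7 kcal/mol.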